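A forecaster working blind could see the structures, the bonds that change, the level and the medium, and could see no number of the calculation. The reaction as drawn is `FC(F)[C:6]#[N+:8][S-:2].CS[CH:3]=[CH2:7]>>CS[C@@H:3]1[C:6](C(F)F)=[N:8][S:2][CH2:7]1`. The step drawn here, read from left to right, is a 1,3-dipolar cycloaddition of a nitrile sulfide to an alkene. Partner A is `FC(F)[C:6]#[N+:8][S-:2]`, which bears S2, C6 and N8, and partner B is `[CH2:7]=[CH:3]SC`, which bears C3 and C7.

In partner A, C6 is triply bonded to N8, N8 is bonded to S2, and a difluoromethyl group stands on C6. The drawing puts a formal positive charge on N8 and a formal negative charge on S2. In partner B, C3 carries the thiomethyl group and is double-bonded to the methylene end, C7. Two bonds form, C6-C3 and S2-C7, while C3-C7 drops to a single bond and C6-N8 drops to a double bond. The drawn product holds a five-membered ring. How high the climb is, and how long the changing bonds are at the transition state, cannot be read off the drawing.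

The forecaster reasoned that the difluoromethyl group would pull electron density out of the dipole and lower its accepting orbital. It reasoned that the thiomethyl group would push density into the alkene and raise its donating orbital. The main interaction was thought to run from the alkene as donor to the dipole as acceptor. The forecaster judged that this pairing would ease the climb. The forecaster reasoned that the large, soft sulfur atom would keep S2-C7 longer than C6-C3 at the transition state. It reasoned that two new sigma bonds in place of a reactive dipole and a pi bond would make the step strongly exothermic. The forecaster concluded that the transition state would therefore be early, with a reactant-like geometry.

The calculation takes these questions one at a time. The path has a single stage. Energies come in at this point. Barriers are counted from the separated molecules; unless something else is named they are given in electronic energy, in the gas phase, at ωB97M-V/def2-TZVP//B3LYP-D3(BJ)/def2-SVP. For the addition of partner B to partner A the calculation gives a barrier of 7.3 kcal/mol in electronic energy above the separated molecules at ωB97M-V/def2-TZVP//B3LYP-D3(BJ)/def2-SVP in the gas phase. The blind forecast of 12.0 kcal/mol for the barrier in electronic energy above the separated molecules at ωB97M-V/def2-TZVP//B3LYP-D3(BJ)/def2-SVP in the gas phase lies 4.7 kcal/mol over the calculated value. Over the whole step it arrives at a reaction energy of -57.9 kcal/mol in electronic energy between the separate, relaxed molecules of the two sides at ωB97M-V/def2-TZVP//B3LYP-D3(BJ)/def2-SVP in the gas phase.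

The geometry of the saddle point is the next question. At the carbon end the optimised structure has a C6-C3 distance of 2.19 Å at the transition state. The forecast of 2.25 Å for C6-C3 is 0.06 Å longer than the calculated value and counts as a hit. At the sulfur end it has an S2-C7 distance of 2.78 Å. The forecast of 2.50 Å for S2-C7 is 0.28 Å shorter than the calculated value. The finished ring has a C6-C3 distance of 1.52 Å at the product end of the path and an S2-C7 distance of 1.85 Å.

How far have the bonds come at the saddle point? Charges are IAO charges and bond orders are Wiberg bond orders in the IAO basis, at B3LYP-D3(BJ)/def2-SVP. The two new bonds appear as C6-C3 with a bond order of 0.30 at the transition state and S2-C7 with a bond order of 0.26. The bonds of the two partners appear as C6-N8 with a bond order of 2.16 and C3-C7 with a bond order of 1.62. C6-C3 has made 30% of its change in bond order, and S2-C7 has made 27% of its change in bond order. On average the two forming bonds stand at 29% of their change in bond order. As to the place of the saddle point along the path, the blind forecast that the transition state would be early holds: the transition state is early.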